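Which groups sit at the reacting atoms of this step? The step as drawn is `C[c:9]1[n:1][n:2][cH:4][n:6][n:5]1.Cl[C:11]#[CH:7]>>C[C@:9]12[N:1]=[N:2][C@H:4]([N:6]=[N:5]1)[CH:7]=[C:11]2Cl`. The step drawn here, read from left to right, is a Diels-Alder reaction of an azine with an alkyne.

The azine is a six-membered ring of two carbons and four nitrogens. Its two carbons stand opposite each other in the ring: C9 carries a methyl group and C4 carries a hydrogen. In the alkyne, C11 carries a chlorine and C7 carries a hydrogen.

Which atoms join? C9-C11 forms, linking the methyl-bearing ring carbon to the chlorine-bearing alkyne carbon. C4-C7 forms, linking the two carbons that carry hydrogen.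

Which bonds of the two molecules change as drawn? C9-N1, C9-N5, N2-C4 and N6-C4 each drop to a single bond. N1-N2 and N5-N6 each rise to a double bond. C11-C7, a triple bond in the alkyne, drops to a double bond.

What is new in the product? C9 and C4 are now bridgeheads joined by three two-atom bridges, two of nitrogen and one of carbon. The methyl group stands on bridgehead C9, and the chlorine stands on C11 of the carbon bridge.

The geometries come from B3LYP-D3(BJ)/def2-SVP; the barriers, electronic energies in the gas phase, count from the separated molecules. At B3LYP-D3(BJ)/def2-SVP this step's barrier is 15.7 kcal/mol, at ωB97M-V/def2-TZVP 20.4 kcal/mol: a move by +4.7 kcal/mol. In its class 182 steps are computed alike, median move +4.5 kcal/mol; eight of ten of those steps lie between +3.6 kcal/mol and +5.9 kcal/mol: this step lies inside that span. Take the barrier at B3LYP-D3(BJ)/def2-SVP of a next step computed alike and add the median of its class; the barrier at ωB97M-V/def2-TZVP should lie within 1.4 kcal/mol of that: for eight of ten or more of the counted steps the allowance was enough. With nothing added this step's barriers at B3LYP-D3(BJ)/def2-SVP and at ωB97M-V/def2-TZVP lie 4.7 kcal/mol apart; the class's median added gives a sum of 20.2 kcal/mol, 0.2 kcal/mol away: within the allowance. The 182 steps counted include this step.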